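In `COCc1cccc([C:7]2=[CH:10][C:2](=[O:4])[C:8](=[O:6])[O:5]2)c1>>COCc1cccc([C:7]([CH:10]=[C:2]=[O:4])=[O:5])c1.[C-:8]#[O+:6]`, a phenyl ring with a methoxymethyl group meta to its point of attachment stands on C7 of a five-membered ring made up of C7, C10, C2, C8 and O5, and carbonyl groups stand on C2 and C8 of that ring. The step drawn here, read from left to right, is a loss of carbon monoxide from a furan-2,3-dione to an alpha-oxoketene.

C7 bears the aryl group and is doubly bonded to C10, which carries the one hydrogen on the ring. C2 and C8 are adjacent carbonyl carbons, C2 bearing O4 and C8 bearing O6. C2 is a ketone carbon flanked by C10 and C8. C8 lies between C2 and the ring oxygen O5 and is the carbonyl carbon of a cyclic ester. O5 links C8 back to C7. The aryl ring and its methoxymethyl group lie outside the bond changes, and the aryl ring stays attached to C7 on both sides of the arrow.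

Two bonds of the ring break, O5-C8 and C8-C2, and both of them are bonds to C8. No new bond joins atoms that were apart in the reactant. C8 departs with O6 alone, and C8-O6 rises to a triple bond in carbon monoxide, the second product drawn. O5-C7 rises to a double bond, C10-C7 drops to a single bond, and C2-C10 rises to a double bond. New in the open-chain product are a ketone at C7, which bears the aryl group and C10, and the cumulated chain of C10, C2 and O4 that forms the ketene.

Both barriers are electronic energies in the gas phase, counted from the reactant at its lowest located minimum, on geometries from B3LYP-D3(BJ)/def2-SVP. The barrier of this step: 28.6 kcal/mol at B3LYP-D3(BJ)/def2-SVP; 28.3 kcal/mol at ωB97M-V/def2-TZVP; the move, -0.3 kcal/mol. Among the 219 steps of its class computed alike the median move is -0.5 kcal/mol; between -2.4 kcal/mol and +0.3 kcal/mol lie eight of ten: this step lies inside that span. The class's median move, -0.5 kcal/mol, is small: what counts on a next step of this class computed alike is the allowance: the barrier at B3LYP-D3(BJ)/def2-SVP with the median added came within 1.9 kcal/mol of the barrier at ωB97M-V/def2-TZVP in eight of ten or more of these steps. Held against this step: the sum, 28.1 kcal/mol, lies 0.2 kcal/mol from the barrier at ωB97M-V/def2-TZVP, 28.3 kcal/mol: inside the allowance.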